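The bonds of this step change in a ring of five atoms at the saddle point, and the reaction is `CC[N+:4](=[CH2:3])[O-:9].O=C(C(F)(F)F)[CH:2]=[CH2:8]>>CC[N:4]1[CH2:3][C@H:2](C(=O)C(F)(F)F)[CH2:8][O:9]1`. Three of those atoms come from the nitrone `[CH2:3]=[N+:4]([O-:9])CC`: the methylene carbon C3, the nitrogen N4 and the oxygen O9. The other two come from the vinyl ketone `[CH2:8]=[CH:2]C(=O)C(F)(F)F`: C2 and C8, joined by a double bond. In the nitrone, C3 is doubly bonded to N4, N4 carries the ethyl group and a formal positive charge, and O9 is singly bonded to N4 and carries a formal negative charge. In the ketone, C8 is the methylene end of the double bond, and C2 carries one hydrogen and the carbonyl group, whose carbon also bears the trifluoromethyl group.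

The chain C3, N4, O9 has two ends, and so does the pair C2, C8. The product `CC[N:4]1[CH2:3][C@H:2](C(=O)C(F)(F)F)[CH2:8][O:9]1` tells how they meet: C3 is bonded to C2, and O9 is bonded to C8. Two bonds form in the same step, C3-C2 and O9-C8. C3-N4 drops to a single bond, and C2-C8 drops to a single bond. The formal charges on N4 and O9 are gone in the product, which is a neutral molecule.

The product holds a five-membered ring, running N4, C3, C2, C8, O9 and back to N4. The ethyl group stays on N4. C2 is now a stereocentre, bonded to both C3 and C8, and its carbonyl group stands outside the ring. The carbonyl and trifluoromethyl groups are drawn alike on both sides of the reaction. This step runs through an exo transition state, with the ketone's carbonyl group s-cis to the reacting C2-C8 double bond.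

No structure was relaxed in a solvent: each number there rests on single points at the gas-phase geometries and is set against the gas phase; energies are electronic, at B3LYP-D3(BJ)/def2-SVP, the barrier counted from the complex of the two partners; 0.5 kcal/mol or less counts as about the same. For this exo transition state the calculation finds a barrier of 7.6 kcal/mol in the gas phase. For acetonitrile, the conductor-like model lowers the barrier by 0.6 kcal/mol; SMD lowers it by 1.1 kcal/mol. For toluene, the conductor-like model lowers the barrier by 0.2 kcal/mol; SMD lowers it by 0.5 kcal/mol: both count as about the same as in the gas phase. Acetonitrile and toluene leave the barrier about where the other does, 0.4 kcal/mol apart, both in the conductor-like model. Charges are IAO charges. The labelled atoms are C3, N4 and O9 of the nitrone and C2 and C8 of the vinyl ketone; at them C3-C2 and O9-C8 form, C3-N4 drops to a single bond, C2-C8 drops to a single bond, and N4-O9 is drawn single on both sides. At the transition state the labelled atoms bear 0.31 e less charge, signs aside, than at the reactant end of the path. In every 100 steps computed alike whose labelled atoms bear over 0.10 e less charge, signs aside, at the transition state, acetonitrile in the conductor-like model lowers the barrier in 31, raises it in 33 and leaves it about the same in 36: this step belongs to the 31 with the lower barrier; in SMD acetonitrile lowers this step's barrier.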